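`[Cl:8][C:4][Cl:3].CC(C)OC[C:6]#[CH:5]`

The question is how high the barrier is for C4 to join C5 and C6, how long the two forming bonds are at the transition state, and where that transition state lies along the path.

The forecaster thought at once that C4 should be strongly electrophilic, with an empty p orbital ready to accept electron density from the triple bond. The forecaster reasoned that a triple bond would be a weaker donor than a double bond, so the barrier should be noticeably greater than for the same carbene meeting a double bond. The high reactivity of the carbene should still keep that barrier in check, and the strongly exothermic character of the step should do the same. The ether oxygen should pull electron density through the methylene group and slightly deactivate the triple bond. The forecaster inferred one figure for the barrier from these points.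

The forecaster reasoned that C4 would bond preferentially to the terminal carbon C5, since developing positive character would then fall on the internal carbon C6, which would carry it better. It expected C4-C5 to be the shorter of the two bonds at the transition state and C4-C6 the longer, with both still far from the ring bonds of the product. The forecaster judged that a strongly exothermic step should reach its transition state early, with the triple bond still nearly intact. It pictured two molecules only loosely associated at that point, with the chlorines just beginning to bend at C4.

Now the drawn structures and the calculation.

As drawn, from left to right, this step is an addition of a singlet carbene to an alkyne (a cyclopropene forms).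

Partner A is `[Cl:8][C:4][Cl:3]`, which bears Cl3, C4 and Cl8, and partner B is `[CH:5]#[C:6]COC(C)C`, which bears C5 and C6. In partner A, C4 carries Cl3 and Cl8 and nothing else. In partner B, C5 is the terminal carbon with its hydrogen, and C6 carries the methylene group that leads through the ether oxygen to the isopropyl group. The drawn product holds a three-membered ring of carbon atoms with one double bond. It has C4 bonded to both C5 and C6, so the new bonds C4-C5 and C4-C6 close the ring, and C5-C6 goes from a triple bond to a double bond. Both chlorines stay on C4. The methylene group, the ether oxygen and the isopropyl group take no part in the bonds that change.

The path runs in one stage, and its saddle point has a single imaginary frequency of 290i cm-1. How high is the climb to that saddle point? For the energies, barriers are counted from the complex of the two partners; unless something else is named they are given in electronic energy, in the gas phase, at ωB97M-V/def2-TZVP//B3LYP-D3(BJ)/def2-SVP. On the geometries optimised at B3LYP-D3(BJ)/def2-SVP, the saddle point's and those of the minima on both sides, the barrier in electronic energy above the complex of the two partners in the gas phase comes to 4.1 kcal/mol at B3LYP-D3(BJ)/def2-SVP, 5.5 kcal/mol at M06-2X/6-311+G(d,p), 3.5 kcal/mol at PBE0-D3(BJ)/def2-TZVP, 7.9 kcal/mol at ωB97X-D/def2-TZVP and 7.7 kcal/mol at ωB97M-V/def2-TZVP. The blind forecast of 9.0 kcal/mol for the barrier in electronic energy above the complex of the two partners at ωB97M-V/def2-TZVP//B3LYP-D3(BJ)/def2-SVP in the gas phase was 1.3 kcal/mol too high, which counts as a hit. For the step as a whole, the calculation has a -62.8 kcal/mol reaction energy in electronic energy between the minima at the two ends of the path at ωB97M-V/def2-TZVP//B3LYP-D3(BJ)/def2-SVP in the gas phase.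

The next item is what it takes to bring each partner to its shape at the saddle point. The electronic distortion energy of partner B at B3LYP-D3(BJ)/def2-SVP in the gas phase, 3.7 kcal/mol, is larger than that of partner A, 0.5 kcal/mol. Opposite these costs stands an electronic interaction energy of -6.3 kcal/mol between the two distorted partners at the transition state at B3LYP-D3(BJ)/def2-SVP in the gas phase. In the frontier orbitals of the two partners, the gap from the HOMO of partner B to the LUMO of partner A at B3LYP-D3(BJ)/def2-SVP, 3.9 eV, is smaller than the gap from the HOMO of partner A to the LUMO of partner B at B3LYP-D3(BJ)/def2-SVP, 7.7 eV.

Where do the two forming bonds stand at the saddle point? The optimised structure has C4-C5 measuring 2.55 Å at the transition state. The forecast of 2.15 Å for C4-C5 was 0.40 Å too short. The second new bond appears with C4-C6 measuring 2.12 Å. The forecast of 2.55 Å for C4-C6 was 0.43 Å too long. C4-C6 at the transition state, 2.12 Å, is shorter than C4-C5, 2.55 Å. The ring then has C4-C5 measuring 1.45 Å at the product end of the path and C4-C6 measuring 1.46 Å. Of the stretching of the two forming bonds in the imaginary mode, C4-C6 makes up 79%.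

For the bonding, the charges are IAO charges and the bond orders are of Wiberg's kind, in the IAO basis, at B3LYP-D3(BJ)/def2-SVP. The saddle point has a bond order of 0.29 for C4-C5 at the transition state and a bond order of 0.30 for C4-C6, beside a bond order of 2.55 for C5-C6. The two carbon-chlorine bonds on C4 show a bond order of 1.17 for Cl8-C4 and a bond order of 1.19 for C4-Cl3. C4-C6 and C4-C5 are about equally far along at the transition state. C4-C5 has covered 26% of the way to its product bond order at the transition state, and C4-C6 has covered 29% of the way to its product bond order. The two forming bonds have made 27% of their change in bond order on average. As to where the saddle point lies on the path, the blind forecast that the transition state would be early holds: the transition state is early.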